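The ring in this case carries an ethyl group and a trimethylsilyl group on neighbouring carbons, and both can be read directly from the drawing. In the reactant `CC[C:2]1=[CH:7][C:5](=O)[C@@H:1]1[Si](C)(C)C` the four-membered ring consists of C1, C2, C7 and C5. C1 is the saturated ring carbon; it bears one hydrogen and the trimethylsilyl group, and it is a stereocentre. C2 bears the ethyl group and is joined by the ring double bond to C7, which carries one hydrogen. C5 is the carbonyl carbon, and its oxygen lies outside the ring. The silyl group therefore stands on one end of the ring bond that must break, the carbonyl carbon forms the other end, and the ethyl group stands on the ring carbon next to the silyl-bearing one.

As drawn, the reaction runs `CC[C:2]1=[CH:7][C:5](=O)[C@@H:1]1[Si](C)(C)C>>CC/[C:2]([CH:7]=[C:5]=O)=[CH:1]\[Si](C)(C)C`.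

As drawn, from left to right, this step is an electrocyclic ring opening of a cyclobutenone to a vinylketene.

On the right-hand side the ring is gone. C2 still carries the ethyl group and C1 still carries the trimethylsilyl group, while C5 is now bonded only to C7 and to the oxygen. C5-C1 breaks, and no new connection between atoms is made. C5-C7 rises to a double bond, C2-C1 rises to a double bond, and C7-C2 drops to a single bond.

The forecaster reasoned that the silyl group on C1 should rotate outward, away from the forming ketene. It argued that this motion should lower the barrier. The forecaster thought that the silicon-carbon bond could donate into the breaking bond during the opening. The ethyl group on C2 should add little further effect. The transition state should have a central geometry, with the breaking bond stretched and the new conjugation only partly developed. The forecaster pictured the reorganization of the electrons as concerted through a single cyclic array; it concluded that the path should pass through one transition state in one continuous stage, with no intermediate.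

The calculation can now be followed along the path, and the ring bond between the carbonyl carbon and the silyl-bearing carbon is the one to watch throughout. Two conventions apply from here on. By bond order is meant the Wiberg bond order in the IAO basis. What follows is electronic energy at B3LYP-D3(BJ)/def2-SVP in the gas phase wherever nothing else is named, with each barrier counted from the minimum at the reactant end of the path.

How long is C5-C1 near the reactant end, and what is its bond order there? At 3% of the stretch of the path in which the bonds change the electronic energy at B3LYP-D3(BJ)/def2-SVP in the gas phase is 10.2 kcal/mol above the minimum at the reactant end of the path, with C5-C1 at 1.65 Å (bond order 0.87).

The next landmark is the saddle point. Where along the stretch does it stand? The transition state lies at 60% of the stretch of the path in which the bonds change. The climb to this transition state comes out as a 25.9 kcal/mol barrier in electronic energy above the minimum at the reactant end of the path at B3LYP-D3(BJ)/def2-SVP in the gas phase. Beside that figure stands a 28.9 kcal/mol barrier in electronic energy above the minimum at the reactant end of the path at ωB97M-V/def2-TZVP//B3LYP-D3(BJ)/def2-SVP in the gas phase. On the height of the climb, the blind forecast of 23.0 kcal/mol for the barrier in electronic energy above the minimum at the reactant end of the path at B3LYP-D3(BJ)/def2-SVP in the gas phase lies 2.9 kcal/mol under the calculated value.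

And what of the progress of the breaking bond along the stretch? C5-C1 reaches half of its change at 55% of the stretch of the path in which the bonds change. Turning to the position of the saddle point, the blind forecast that the transition state would be central holds: judged by how far the bond changes have come, the transition state is central. The forecast that the path would run in one stage holds: along the path the bonds change in one stage.

One more point remains to be inspected, on the far side of the saddle point. What is left of C5-C1 there? At 74% of the stretch of the path in which the bonds change the electronic energy at B3LYP-D3(BJ)/def2-SVP in the gas phase is 23.6 kcal/mol above the minimum at the reactant end of the path, with C5-C1 at 2.28 Å (bond order 0.24). The point at 74% of that stretch is not the path's end: its energy stands 22.3 kcal/mol above the minimum at the product end of the path. The step carries a reaction energy of 1.3 kcal/mol in electronic energy between the minima at the two ends of the path at B3LYP-D3(BJ)/def2-SVP in the gas phase.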